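`COCc1cccc[n:4]1.C=CC[CH2:2][Cl:8]`

Look first at what sits on the reacting atoms. N4 is the ring nitrogen of a pyridine, and the ring carbon next to it carries a methoxymethyl group. C2 is a methylene carbon bearing Cl8, and its neighbour in the chain is a second methylene carbon that carries the vinyl group. Written out, the step is `COCc1cccc[n:4]1.C=CC[CH2:2][Cl:8]>>C=CC[CH2:2][n+:4]1ccccc1COC.[Cl-:8]`. You can read the changes straight from the drawing: N4-C2 forms and C2-Cl8 breaks, so two neutral molecules give a pyridinium cation and chloride.

The step drawn here, read from left to right, is a Menshutkin-type alkylation of an azine at nitrogen by an alkyl halide.

How high should the climb be? The forecaster reasoned that the vinyl group stood too far out to help at C2. It reasoned that C2 would behave as an unactivated primary carbon. The forecaster expected N4 to be a moderate nucleophile. It argued that the methoxymethyl group next to N4 would nudge the barrier up. And where should the step end? The forecaster reasoned that the ions would be well solvated. It expected only a mild drop in energy from a primary chloride and a moderately weak nucleophile.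

Now let us turn to the calculation. Before any number, fix the ground: what follows is electronic energy at ωB97M-V/def2-TZVP on geometries from B3LYP-D3(BJ)/ma-def2-SVP (with p functions on hydrogen) in a conductor-like polarizable continuum model of acetonitrile wherever nothing else is named, with each barrier counted from the separated molecules; the geometries were optimised in that medium too. The calculation finds a barrier in electronic energy above the separated molecules at ωB97M-V/def2-TZVP//B3LYP-D3(BJ)/ma-def2-SVP (with p functions on hydrogen) in a conductor-like polarizable continuum model of acetonitrile that comes to 20.4 kcal/mol. On that climb, the blind forecast of 25.5 kcal/mol for the barrier in electronic energy above the separated molecules at ωB97M-V/def2-TZVP//B3LYP-D3(BJ)/ma-def2-SVP (with p functions on hydrogen) in a conductor-like polarizable continuum model of acetonitrile was 5.1 kcal/mol too high.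

You can quote this saddle point in other kinds of energy, so let us walk through them. Zero-point energy is the vibrational energy that a molecule keeps even in its lowest state. With that term included, you reach a barrier in electronic energy with zero-point energy above the separated molecules at ωB97M-V/def2-TZVP//B3LYP-D3(BJ)/ma-def2-SVP (with p functions on hydrogen) in a conductor-like polarizable continuum model of acetonitrile that comes to 20.7 kcal/mol. Enthalpy comes next, with a barrier in enthalpy above the separated molecules at ωB97M-V/def2-TZVP//B3LYP-D3(BJ)/ma-def2-SVP (with p functions on hydrogen) in a conductor-like polarizable continuum model of acetonitrile that comes to 21.0 kcal/mol. What about free energy? The harmonic treatment delivers a barrier in free energy (harmonic, 1 atm) above the separated molecules at ωB97M-V/def2-TZVP//B3LYP-D3(BJ)/ma-def2-SVP (with p functions on hydrogen) in a conductor-like polarizable continuum model of acetonitrile that comes to 32.0 kcal/mol. Give the low modes their own treatment and you arrive at a barrier in free energy (low modes after Grimme, 1 atm) above the separated molecules at ωB97M-V/def2-TZVP//B3LYP-D3(BJ)/ma-def2-SVP (with p functions on hydrogen) in a conductor-like polarizable continuum model of acetonitrile that comes to 33.6 kcal/mol. And the standard state? Change it, and that low-mode treatment has a barrier in free energy (low modes after Grimme, 1 M) above the separated molecules at ωB97M-V/def2-TZVP//B3LYP-D3(BJ)/ma-def2-SVP (with p functions on hydrogen) in a conductor-like polarizable continuum model of acetonitrile that comes to 31.7 kcal/mol. The harmonic treatment then stands at a barrier in free energy (harmonic, 1 M) above the separated molecules at ωB97M-V/def2-TZVP//B3LYP-D3(BJ)/ma-def2-SVP (with p functions on hydrogen) in a conductor-like polarizable continuum model of acetonitrile that comes to 30.1 kcal/mol.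

From where do you count?

Counted from the complex of the two partners the barrier in electronic energy at B3LYP-D3(BJ)/ma-def2-SVP (with p functions on hydrogen) in a conductor-like polarizable continuum model of acetonitrile is 4.7 kcal/mol higher than counted from the separated molecules. One caution: in a basis of this size each partner borrows the other's basis functions once the two are close, which lowers the complex and the transition state by a few kcal/mol against the separated molecules (basis-set superposition).

Now read the climb again from there. The calculation places a barrier in electronic energy above the complex of the two partners at ωB97M-V/def2-TZVP//B3LYP-D3(BJ)/ma-def2-SVP (with p functions on hydrogen) in a conductor-like polarizable continuum model of acetonitrile that comes to 24.4 kcal/mol. For the low-mode treatment you have a barrier in free energy (low modes after Grimme, 1 atm) above the complex of the two partners at ωB97M-V/def2-TZVP//B3LYP-D3(BJ)/ma-def2-SVP (with p functions on hydrogen) in a conductor-like polarizable continuum model of acetonitrile that comes to 24.6 kcal/mol.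

Where does the step lead? The path ends with a reaction energy in electronic energy between the minima at the two ends of the path at ωB97M-V/def2-TZVP//B3LYP-D3(BJ)/ma-def2-SVP (with p functions on hydrogen) in a conductor-like polarizable continuum model of acetonitrile that comes to -12.4 kcal/mol. The geometry method gives a reaction energy in electronic energy between the minima at the two ends of the path at B3LYP-D3(BJ)/ma-def2-SVP (with p functions on hydrogen) in a conductor-like polarizable continuum model of acetonitrile that comes to -19.8 kcal/mol. The separated species show a reaction energy in electronic energy between the separate, relaxed molecules of the two sides at ωB97M-V/def2-TZVP//B3LYP-D3(BJ)/ma-def2-SVP (with p functions on hydrogen) in a conductor-like polarizable continuum model of acetonitrile that comes to -10.2 kcal/mol. The blind forecast of -4.0 kcal/mol for the reaction energy in electronic energy between the separate, relaxed molecules of the two sides at ωB97M-V/def2-TZVP//B3LYP-D3(BJ)/ma-def2-SVP (with p functions on hydrogen) in a conductor-like polarizable continuum model of acetonitrile was 6.2 kcal/mol too high.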